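`Brc1ccc(C(c2ccc(Br)cc2)[S@H+:9][SiH2-:1])cc1>>Brc1ccc(C(c2ccc(Br)cc2)[S:9][SiH3:1])cc1`

`CCC(CC)[S@@H+:9][SiH2-:1]>>CCC(CC)[S:9][SiH3:1]`

The pair shown is made of two reactions of a single class: each time, from left to right as drawn, a shift of a hydrogen from sulfur to silicon in the Lewis adduct of a silylene with a single thiol molecule, the second half of the insertion into the S-H bond, computed in the gas phase.

A single atom changes its neighbour between the two sides of each reaction: H9. In the 4-bromophenyl member and the ethyl member alike, Si1-H9 forms and S9-H9 breaks. Each reaction has one molecule on the left-hand side and one on the right-hand side, made of the same atoms. The left-hand molecule carries two formal charges, a positive one on S9 and a negative one on Si1. There S9 has three neighbours, namely H9, Si1 and a carbon, and Si1 bears two hydrogens. The right-hand molecule carries no formal charge on either atom: S9 has two neighbours, Si1 and the carbon, and Si1 bears three hydrogens.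

The carbon bound to S9 has one hydrogen and two identical substituents, and these substituents are the one group changed: two 4-bromophenyl rings in the 4-bromophenyl member, two ethyl groups in the ethyl member. Each ring of the 4-bromophenyl member has its bromine para to the point of attachment, and each ethyl group of the ethyl member is a chain of two carbons. On both sides of each reaction the substituents stand on that carbon, which is next to S9. One atom separates them from S9, and two atoms separate them from Si1.

Reaction energies are ranked with their signs, the more negative being the lower, and not ranked at 1.0 kcal/mol or less apart; the level B3LYP-D3(BJ)/def2-SVP and electronic energy are common to the four reaction energies; the structures of reactants and products were optimised once, in the gas phase, and both media use them; either member's reaction energy is a difference between the reactant and the product, each at its lowest located minimum: right-hand side less left-hand side. The reaction energies in the gas phase are -45.0 kcal/mol (the 4-bromophenyl member) and -42.8 kcal/mol (the ethyl member); the difference comes to 2.2 kcal/mol, and the lower value belongs to the 4-bromophenyl member. The 4-bromophenyl member has a reaction energy of -40.2 kcal/mol in a conductor-like polarizable continuum model of acetonitrile, the ethyl member one of -38.2 kcal/mol: a difference of 2.0 kcal/mol, and the 4-bromophenyl member lies lower. The difference, the ethyl member's reaction energy less the 4-bromophenyl member's, is what a formal exchange would cost or give: the ethyl member's reaction forwards together with the 4-bromophenyl member's backwards. As the medium changes, the 4-bromophenyl member's reaction energy shifts by +4.8 kcal/mol, the ethyl member's by +4.6 kcal/mol: the difference goes from +2.2 kcal/mol to +2.0 kcal/mol, a change of 0.2 kcal/mol. Within the class (123 counted pairs from 117 reactions), 0.5 kcal/mol is the median size of a difference's change, 4.3 kcal/mol that of a reaction energy's shift; in eight pairs out of ten the change is 0.9 kcal/mol or less; ranking is possible in the gas phase for 60 pairs: in the conductor-like model of acetonitrile the ranking comes out the same in 38, opposite in none, too close to call in 22; this pair was itself counted for the class. For a pair of the class that was not counted, estimate the difference in the conductor-like model of acetonitrile by the one in the gas phase; eight times out of ten the two lie within 0.9 kcal/mol; the lower member stays the lower in 38 of 60 pairs that can be ranked; for a single reaction energy the median shift is 4.3 kcal/mol: at least twice a difference's 0.5 kcal/mol; agreement between the two settings is counted; the accuracy of the continuum model is a separate matter. For this pair the rule is off by 0.2 kcal/mol, a miss within the 0.9 kcal/mol that covers eight pairs in ten; the ranking is the same both times: the 4-bromophenyl member lies lower in the gas phase and in the conductor-like model of acetonitrile.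

How often such an estimate holds was counted on some computed cases of the class; for further cases it may hold less often.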